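Before any number is trusted, what do the structures as drawn say? The reactant `C[C:1]1([C:2](=O)O)C[CH:4]1N` is a three-membered carbon ring. C1 carries a methyl group and the carboxylic acid group, whose carbon is C2. C4, the ring neighbour of C1, carries the amino group and the hydrogen H4. The remaining ring atom is a methylene carbon that takes no part in the change.

The products are `C[C:1]1=[C:4](N)C1` and `O=[CH:2]O`. Reading one side against the other, the acid group leaves the ring: C1-C2 breaks. The hydrogen goes with it: C4-H4 breaks and C2-H4 forms, which turns the departing group into formic acid. What is left behind keeps its small ring, and C1-C4 rises to a double bond, with the methyl group at one end and the amino group at the other. At the saddle point the reacting atoms C1, C2, H4 and C4 form a ring of four atoms.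

So much for the drawing. What has to be known next is how high this saddle point lies, and a sceptic asks at once: high according to which calculation? A convention is needed before any energy means anything: unless something else is named, an energy here is an electronic energy at B3LYP-D3(BJ)/def2-SVP in the gas phase, and a barrier is counted from the minimum at the reactant end of the path. That level is also the one at which the geometries were found; every other level is a single point on them.

How high is the barrier there, and what do the other levels make of it? According to the calculation, with the saddle point and the minima on both sides kept as optimised at B3LYP-D3(BJ)/def2-SVP, the barrier in electronic energy above the minimum at the reactant end of the path in the gas phase comes to 90.3 kcal/mol at B3LYP/def2-SVP, 93.2 kcal/mol at M06-2X/def2-TZVP, 91.8 kcal/mol at ωB97M-V/def2-TZVP and 90.4 kcal/mol at B3LYP-D3(BJ)/def2-SVP.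

Is the step paid back at the product end? At the geometry's own level the calculation gives a reaction energy of 44.4 kcal/mol in electronic energy between the minima at the two ends of the path at B3LYP-D3(BJ)/def2-SVP in the gas phase. With the dispersion term left out it gives a reaction energy of 43.2 kcal/mol in electronic energy between the minima at the two ends of the path at B3LYP/def2-SVP//B3LYP-D3(BJ)/def2-SVP in the gas phase. The next functional yields a reaction energy of 45.2 kcal/mol in electronic energy between the minima at the two ends of the path at M06-2X/def2-TZVP//B3LYP-D3(BJ)/def2-SVP in the gas phase. The last one yields a reaction energy of 47.5 kcal/mol in electronic energy between the minima at the two ends of the path at ωB97M-V/def2-TZVP//B3LYP-D3(BJ)/def2-SVP in the gas phase.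

Now the question that a reader of any single quoted barrier has to put: by how much does the number move when the level changes? For the dispersion term, at B3LYP-D3(BJ)/def2-SVP, in electronic energy, the D3(BJ) dispersion term moves the barrier, counted from the minimum at the reactant end of the path, by 0.1 kcal/mol, which counts as about the same. For the second functional, going from B3LYP-D3(BJ)/def2-SVP to M06-2X/def2-TZVP//B3LYP-D3(BJ)/def2-SVP, in electronic energy in the gas phase, raises the barrier, counted from the minimum at the reactant end of the path, by 2.8 kcal/mol. For the third, going from B3LYP-D3(BJ)/def2-SVP to ωB97M-V/def2-TZVP//B3LYP-D3(BJ)/def2-SVP, in electronic energy in the gas phase, raises the barrier, counted from the minimum at the reactant end of the path, by 1.4 kcal/mol.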